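A: On seeing `s1c(cc2c1c[c:2](C/C=C/c1cc(OC)c(OC)c(c1)OC)[cH:1][c:4]2[O:9][C:8](C)([CH:10]=[CH2:6])C)C>>[CH:10](=[C:8](C)C)[CH2:6][C@@H:1]1[C:2](C/C=C/c2cc(OC)c(c(c2)OC)OC)=Cc2c([C:4]1=[O:9])cc(s2)C`, the forecaster thought of the cost first: it should come mainly from the benzene ring losing its aromatic character.

B: What exactly is drawn?

A: The change drawn is a Claisen rearrangement of an allyl aryl ether.

A: C8-O9 breaks and C6-C1 forms. In the product, O9-C4 has risen to a double bond, and C4-C1 and C1-C2 have dropped to single bonds. On the chain, C10-C8 has risen to a double bond and C6-C10 has dropped to a single bond. C1 now carries that chain and one hydrogen.

B: C8 bears two methyl groups. What did the forecast make of them?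

A: The forecaster reasoned that they would weaken the carbon-oxygen bond. It argued that they should also stabilise the partial positive charge on the allyl fragment. It expected a lower barrier than the unsubstituted allyl ether would have.

B: Did anything at the attacked carbon enter the estimate?

A: The forecaster thought that the new bond would form without hindrance at a ring CH and a terminal methylene. It expected extra double-bond character in C4-C1 to favour the shift.

B: What shape of saddle point did it picture?

A: The forecaster pictured a dissociative transition state. It reasoned that the tertiary centre should let the carbon-oxygen bond stretch ahead of the new bond. It expected C6-C1 to be the longer of the two distances.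

B: Now the calculation. How large is the barrier?

A: Both geometries and energies were obtained with OrbMol v2, which is a neural network potential.

A: Gas-phase electronic energy is meant, counted from the minimum on the reactant side. For this step the calculation gives a barrier of 30.8 kcal/mol. The blind guess of 29.0 kcal/mol for the barrier lies 1.8 kcal/mol under the calculated value. The path began from one initial conformer.

B: How do the two sides compare?

A: The step comes with a 1.1 kcal/mol reaction energy between the two end minima.

B: What do the bonds look like at the transition state?

A: The bond orders are Wiberg's, by GFN2-xTB. The two bonds drawn as changing show a bond order of 0.31 for C6-C1 at the transition state and a bond order of 0.29 for C8-O9. Around the ring, the structure has a bond order of 1.22 for C4-C1, a bond order of 1.24 for C1-C2 and a bond order of 1.43 for O9-C4. The allyl fragment has a bond order of 1.38 for C10-C8 and a bond order of 1.51 for C6-C10.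

B: And the distances, taking the new bond first?

A: The optimised structures have C6-C1 measuring 1.57 Å at the path's product end and C6-C1 measuring 2.21 Å in the transition state. The forecast of 2.45 Å for C6-C1 is 0.24 Å longer than the calculated value.

B: What about the bond that breaks?

A: Here the optimised structures have C8-O9 at 1.45 Å at the reactant end and C8-O9 measuring 2.09 Å at the transition state. The guess of 2.30 Å for C8-O9 is 0.21 Å longer than the calculated value. The potential was trained to match ωB97M-V in def2-TZVPD. A correction fitted to DFT on similar steps lowered the energy of the saddle point by three tenths of a kcal/mol.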